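`C[C:2]#[N+:4][CH2-:1].CO/[CH:5]=[CH:9]/C=O`

Start with the bonds. C2-C9 forms and C1-C5 forms, and these two new bonds join `[CH2-:1][N+:4]#[C:2]C` to `CO/[CH:5]=[CH:9]/C=O`. Look at where the labels sit. C1 is the methylene end that carries the negative formal charge, N4 beside it carries the positive one, and C2 bears the methyl group. In the other molecule C5 holds the methoxy group and C9 holds the aldehyde group. What comes of joining them? A five-membered ring, `CO[C@@H:5]1[CH2:1][N:4]=[C:2](C)[C@H:9]1C=O`. In the drawn product C9-C5 drops to a single bond and C2-N4 drops from a triple to a double bond. The whole change, with its labels, is `C[C:2]#[N+:4][CH2-:1].CO/[CH:5]=[CH:9]/C=O>>CO[C@@H:5]1[CH2:1][N:4]=[C:2](C)[C@H:9]1C=O`. The optimised transition state has the aldehyde carbonyl group s-trans to the reacting C9-C5 double bond.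

Now you need an energy, and an energy always belongs to a level. The convention for this hour: the level is B3LYP-D3(BJ)/def2-SVP in the gas phase and the energies are given in electronic energy, unless something else is named; a barrier is counted from the separated molecules. The saddle point and the minima on both sides were optimised there, and every other level you meet below is a single point on those geometries.

What is open? How does the barrier differ once you leave the level of the geometries, which way does each shift go, and by how much?

Take the shifts in turn, beginning with the other functional family. In the calculation, going from B3LYP-D3(BJ)/def2-SVP to M06-2X/def2-TZVP//B3LYP-D3(BJ)/def2-SVP, in electronic energy in the gas phase, raises the barrier, counted from the separated molecules, by 2.5 kcal/mol. Then come three levels that share a functional name, taken basis set by basis set. For the one that keeps the basis set of the geometries, going from B3LYP-D3(BJ)/def2-SVP to ωB97X-D/def2-SVP//B3LYP-D3(BJ)/def2-SVP, in electronic energy in the gas phase, raises the barrier, counted from the separated molecules, by 2.5 kcal/mol. With the next basis set, going from B3LYP-D3(BJ)/def2-SVP to ωB97X-D/6-311+G(d,p)//B3LYP-D3(BJ)/def2-SVP, in electronic energy in the gas phase, raises the barrier, counted from the separated molecules, by 3.1 kcal/mol. And for the remaining one, going from B3LYP-D3(BJ)/def2-SVP to ωB97X-D/def2-TZVP//B3LYP-D3(BJ)/def2-SVP, in electronic energy in the gas phase, raises the barrier, counted from the separated molecules, by 4.3 kcal/mol.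

So how high is the barrier itself at each of these levels? Here you can read them side by side: with the saddle point and the minima on both sides kept as optimised at B3LYP-D3(BJ)/def2-SVP, the barrier in electronic energy above the separated molecules in the gas phase comes to 2.6 kcal/mol at B3LYP-D3(BJ)/def2-SVP, 5.1 kcal/mol at M06-2X/def2-TZVP, 5.8 kcal/mol at ωB97X-D/6-311+G(d,p), 5.1 kcal/mol at ωB97X-D/def2-SVP and 7.0 kcal/mol at ωB97X-D/def2-TZVP.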